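Look at the drawn reaction, `O=[C:6]1[CH:4]=[C:8](C(F)(F)F)[C@H:3]1c1ccco1>>O=[C:6]=[CH:4]/[C:8](C(F)(F)F)=[CH:3]\c1ccco1`, and name the bonds for yourself: C6-C3 breaks, and no new bond forms between atoms that were apart. In the same step C6-C4 rises to a double bond, C8-C3 rises to a double bond, and C4-C8 drops to a single bond. The drawn reactant has a four-membered ring, and the product is open at that spot, with a ketene at its end.

Now, what is varied? One group, the one on C3. In this reaction that group is 2-furyl, as in `O=C1C=C(C(F)(F)F)[C@H]1c1ccco1`. The other member carries trimethylsilyl, as in `C[Si](C)(C)[C@H]1C(=O)C=C1C(F)(F)F`, and opens in the drawn reaction `C[Si](C)(C)[C@H:3]1[C:6](=O)[CH:4]=[C:8]1C(F)(F)F>>C[Si](C)(C)/[CH:3]=[C:8](/C(F)(F)F)[CH:4]=[C:6]=O`. Everything else stays: the carbonyl on C6, the trifluoromethyl group on C8, the hydrogen on C4. Where does the change sit, then? Directly on a reacting atom. C3 is one end of the bond that breaks, and you can trace the group through the step: it stays on C3 from reactant to product, while C3 passes from the ring into the double bond to C8.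

That leaves you three questions. What does the swap do to the barrier? How long is the breaking bond at each transition state? And where does each step end?

One note before the energies: the setting, unless another is named: electronic energy, ωB97M-V/def2-TZVP//B3LYP-D3(BJ)/def2-SVP, the gas phase; a barrier is measured from the minimum at the reactant end of the path. For the barrier, the calculation has this to say: from the trimethylsilyl member to the 2-furyl member the barrier in electronic energy above the minimum at the reactant end of the path at ωB97M-V/def2-TZVP//B3LYP-D3(BJ)/def2-SVP in the gas phase goes up by 3.9 kcal/mol, from 24.9 kcal/mol to 28.8 kcal/mol.

Next, the two transition states, and you can judge them for yourself. Before you place them on the path, one note on terms: bond orders are Wiberg bond orders in the IAO basis, at B3LYP-D3(BJ)/def2-SVP. Where on the path does each one stand? The transition state is central in both members. Which bond do you read off now? Take the one with the varied group at its end. In the optimised structures, C6-C3 at the transition state of the trimethylsilyl member, 2.15 Å, and that bond at the transition state of the 2-furyl member, 2.14 Å, are about the same.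

Where does each step end? The reaction energy in electronic energy between the minima at the two ends of the path at ωB97M-V/def2-TZVP//B3LYP-D3(BJ)/def2-SVP in the gas phase for the trimethylsilyl member, -1.5 kcal/mol, is higher than that for the 2-furyl member, -7.7 kcal/mol.

One last pair of barriers remains for you to set beside the ones you have seen. The 2-furyl member has a 24.6 kcal/mol barrier in electronic energy above the minimum at the reactant end of the path at B3LYP-D3(BJ)/def2-SVP in the gas phase for the 2-furyl member. The trimethylsilyl member has a 22.8 kcal/mol barrier in electronic energy above the minimum at the reactant end of the path at B3LYP-D3(BJ)/def2-SVP in the gas phase for the trimethylsilyl member.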